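`[CoH:3]<-1(<-[C-:4]#[O+])(<-[CH2:2]=[CH:1]1C[C@H](N[C@@H](c1ccccc1)CO)c1ccc2c(n1)cccc2)(<-[C-]#[O+])<-[C-]#[O+]`

On both sides of this step a quinoline ring and a secondary amine sit on the same carbon, and the amine carries a second carbon with a phenyl group and a hydroxymethyl group. Both of these carbons are stereocentres, and the whole side chain hangs from C1 through a methylene group. Here is the step: `[CoH:3]<-1(<-[C-:4]#[O+])(<-[CH2:2]=[CH:1]1C[C@H](N[C@@H](c1ccccc1)CO)c1ccc2c(n1)cccc2)(<-[C-]#[O+])<-[C-]#[O+]>>[Co:3](<-[C-:4]#[O+])(<-[C-]#[O+])(<-[C-]#[O+])[CH2:2][CH2:1]C[C@@H](c1nc2c(cc1)cccc2)N[C@@H](c1ccccc1)CO`. An arrow shows a ligand atom that lends electrons to the metal, and arrows from neighbouring carbons stand for one side-on hold. What happens here is a hydride shift from cobalt to the inner carbon of a bound alkene. The ligands of Co3 at the start include three carbon monoxide ligands, and Co3 also holds H3 and the side-on alkene C1-C2. At the start the alkene is already lined up with the bond from Co3 to H3. On Co3, C4 starts opposite H3, and at the end it stands beside H3. Behind the energies and structures stands a neural network potential, OrbMol v2; OrbMol v2 was fitted to ωB97M-V/def2-TZVPD, and a small network trained at this level on similar steps corrected both geometries and energies. The complex was taken as a singlet throughout.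

The forecaster had the structures, the type of step, the method and a remark on the start, but no number. The forecaster read the starting complex as electron-rich but crowded, and it judged that the carbonyls drew density away from cobalt, leaving the Co3-H3 bond soft and only weakly hydridic. It reasoned that the alkene needed little reorganisation, with H3 sliding across to C1 through a compact arrangement of Co3, H3, C1 and C2 while C2 tightened onto the metal. It expected a very low barrier for such a shift on a cobalt carbonyl hydride, raised a little by the alkyl group on C1, which made that carbon more hindered and less willing to take the hydrogen. It also judged that the carbonyl at C4 would tighten its bond to cobalt as the hydride departed, which gave some extra help. For the product, an unsaturated alkyl with a vacant site, the forecaster weighed the lost alkene donation and metal-hydrogen bond against a new carbon-hydrogen bond and a cobalt-carbon sigma bond. It reasoned that a beta hydrogen on C1 could fold back as a stabilising agostic contact, and it expected a mildly downhill step. It pictured the saddle as early to middling and hydride-like, with Co3-H3 stretched only a little and C1-H3 still long.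

The calculation took the route through a single saddle point between two minima. C1-H3 forms, and Co3-H3 and Co3-C1 pass into an agostic contact. The drawing omits it, but at the end H3 and C1 are still held by Co3, an agostic contact. What does the trip of the hydrogen cost? Barriers count from the starting minimum, in gas-phase electronic energy. It comes to a climb of 2.1 kcal/mol to the saddle point. The path was traced from a single starting conformer. The guess for the barrier, 5.0 kcal/mol, turned out 2.9 kcal/mol too high. The second minimum sits 5.3 kcal/mol below the first, and the forecast of -6.0 kcal/mol for the end minus the start came out 0.7 kcal/mol too low. In one direction, forward or back, the barrier is near the error of the method. The electronic energies hold no zero-point energy, while a hydrogen moves in this step. How far has H3 travelled along the way? C1-H3 moves from 1.63 Å at the transition state to 1.17 Å in the second minimum; the guess for C1-H3 in the transition structure, 1.65 Å, was 0.02 Å too long. How firmly does cobalt keep hold of it? Co3-H3 is 1.48 Å in the first minimum, 1.50 Å in the transition state and 1.75 Å in the second minimum; the guess of 1.53 Å for Co3-H3 at the saddle came out 0.03 Å too long. The alkene carbons tell the rest of the story. In the first minimum Co3-C1 is 2.24 Å, at the saddle point 2.15 Å, in the second minimum 2.24 Å, and Co3-C2 is 2.08 Å at the transition state and 1.96 Å in the second minimum. C1-C2 is 1.40 Å at the saddle point, against 1.36 Å in the first minimum and 1.50 Å in the second minimum. A pair of angles finishes the picture. At the saddle point the angle Co3-H3-C1 comes to 87°, and the angle C2-Co3-H3 is 87° in the transition structure. Forms with the ligands rearranged were not computed. Just this one step of the cycle was computed. No other reactive group of the molecule was tried. The calculation did not choose which carbon ends on cobalt; the drawing set it.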